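`C/[C:1]([CH-:9][N+:6]#[C:3]C1OCCO1)=[N:5]\C1CC1`

The same chain of atoms stands in both reactions. A cyclopropyl group sits on N5, N5 is double-bonded to C1, and C1 carries a methyl group and is joined to the negatively charged C9. C9 is bonded to the positively charged N6, and N6 is triple-bonded to C3. The 1,3-dioxolan-2-yl member reacts as `C/[C:1]([CH-:9][N+:6]#[C:3]C1OCCO1)=[N:5]\C1CC1>>C[c:1]1[cH:9][n:6][c:3](C2OCCO2)[n:5]1C1CC1`. C3-N5 forms, and the chain closes to a five-membered ring of C1, C9, N6, C3 and N5.

What differs is the group on C3. The 3-cyanophenyl member starts from `C/[C:1]([CH-:9][N+:6]#[C:3]c1cccc(C#N)c1)=[N:5]\C1CC1`, and its chain closes in the same way. The varied group therefore sits directly on an atom that gains a bond, and each group stays attached to that atom throughout the step.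

What does this exchange do to the barrier? For the energies that answer this, what follows is electronic energy at ωB97M-V/def2-TZVP on geometries from B3LYP-D3(BJ)/def2-SVP in the gas phase, with each barrier counted from the reactant at its lowest located minimum, wherever nothing else is named. Going from the 1,3-dioxolan-2-yl member to the 3-cyanophenyl member lowers the barrier in electronic energy above the reactant at its lowest located minimum at ωB97M-V/def2-TZVP//B3LYP-D3(BJ)/def2-SVP in the gas phase by 3.4 kcal/mol, from 4.7 kcal/mol to 1.3 kcal/mol.

The transition states come next, and by bond order is meant the Wiberg bond order in the IAO basis, at B3LYP-D3(BJ)/def2-SVP. The group stands on C3. The bond to ask about is C3-N5, the new bond at that atom. How far has it come in each member? In the calculation, the share of its change in bond order that C3-N5 has made at the transition state of the 1,3-dioxolan-2-yl member, 11%, and that at the transition state of the 3-cyanophenyl member, 11%, are about the same.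

Where on the path do the two saddle points stand? The transition state is early in both members.

Where does each step end? The 1,3-dioxolan-2-yl member arrives at `Cc1cnc(C2OCCO2)n1C1CC1`, and the 3-cyanophenyl member arrives at `Cc1cnc(-c2cccc(C#N)c2)n1C1CC1`. For these two end points, the reaction energy in electronic energy between the reactant and the product, each at its lowest located minimum at ωB97M-V/def2-TZVP//B3LYP-D3(BJ)/def2-SVP in the gas phase for the 3-cyanophenyl member, -66.4 kcal/mol, is lower than that for the 1,3-dioxolan-2-yl member, -65.3 kcal/mol.

One pair of barriers remains, taken from the method that produced the geometries. Here the barrier in electronic energy above the reactant at its lowest located minimum at B3LYP-D3(BJ)/def2-SVP in the gas phase for the 1,3-dioxolan-2-yl member, 4.4 kcal/mol, is higher than that for the 3-cyanophenyl member, 2.3 kcal/mol.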